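The forecaster had the drawn structures, the list of bonds that change, the method and the medium in front of it, and none of the numbers that came out of the calculation. What can be read off the drawing is plain enough. The open-chain reactant `C[C:1](=[CH2:5])/[CH:6]=[C:9](\N)O` is a four-carbon chain running C5, C1, C6, C9. C1 carries a methyl group, and C9 carries both an amino group and a hydroxy group. In the product `C[C:1]1=[CH:6][C:9](N)(O)[CH2:5]1` the two chain ends are joined, so a four-membered ring closes. C9-C5 forms. C9-C6 drops to a single bond, C1-C6 rises to a double bond, and C1-C5 drops to a single bond. No bond is broken outright.

On the barrier, the forecaster reasoned that closing a diene to a small ring should be costly. It thought that the two groups on C9 would stabilise the open form by conjugation with the chain, which should push the cost up. The forecaster held that the same lone pairs would help at the transition state, which it expected to offset part of that cost. It expected the methyl group on C1 to be a spectator. Its guess for the barrier would therefore sit a touch under that of the unsubstituted hydrocarbon.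

On the look of the transition state, the forecaster argued that a closure running energetically against the product should have its saddle point on the product side. It pictured the chain ends as already twisted and pyramidal, and it expected the gap between C9 and C5 to have closed a good way from the open-chain separation.

Now to the calculation, geometry to begin with. The reacting atoms form a ring of four atoms at the saddle point, and the path has a single stage. The calculation gives C9-C5 at 2.21 Å at the transition state, with a single imaginary frequency of 526i cm-1 for the motion across the top. At the other end it gives C9-C5 at 1.58 Å at the product end of the path.

How far along is the new bond at the top? A word on definitions: the charges are IAO charges and the bond orders are of Wiberg's kind, in the IAO basis, at B3LYP-D3(BJ)/def2-SVP. The calculation finds a bond order of 0.48 for C9-C5 at the transition state, and C9-C5 has covered 48% of the way to its product bond order. Around the ring it gives a bond order of 1.23 for C9-C6, a bond order of 1.56 for C1-C6 and a bond order of 1.32 for C1-C5. The chain ends carry C9 with a charge of 0.32 e at the reactant end of the path and C5 with a charge of -0.36 e. At the top the calculation finds C9 with a charge of 0.34 e at the transition state and C5 with a charge of -0.38 e.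

Then the energies, for which energies are given in electronic energy at ωB97M-V/def2-TZVP//B3LYP-D3(BJ)/def2-SVP in the gas phase, unless something else is named, and a barrier is counted from the minimum at the reactant end of the path. The calculation gives a barrier of 45.5 kcal/mol in electronic energy above the minimum at the reactant end of the path at ωB97M-V/def2-TZVP//B3LYP-D3(BJ)/def2-SVP in the gas phase. For the closure as a whole it gives a reaction energy of 9.9 kcal/mol in electronic energy between the minima at the two ends of the path at ωB97M-V/def2-TZVP//B3LYP-D3(BJ)/def2-SVP in the gas phase.

That leaves the three items to be checked one by one. On the distance between the chain ends, the blind forecast of 2.15 Å for C9-C5 at the transition state came out 0.06 Å too short, which counts as a hit. On where the saddle point lies along the path, the blind forecast that the transition state would be late does not hold: the saddle point is central. On the height of the climb, the blind forecast of 40.0 kcal/mol for the barrier in electronic energy above the minimum at the reactant end of the path at ωB97M-V/def2-TZVP//B3LYP-D3(BJ)/def2-SVP in the gas phase came out 5.5 kcal/mol too low.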